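What sits at the reacting atoms can be read off the structures as drawn: `CNC(=O)[CH2:4][CH2:8][O:7][C:1](SC)=[S:5]>>CNC(=O)[CH:4]=[CH2:8].CS[C:1](=[O:7])[SH:5]`. As drawn, from left to right, this step is a Chugaev elimination.

The reactant, `CNC(=O)[CH2:4][CH2:8][O:7][C:1](=[S:5])SC`, is a chain of two carbons with a functional group at each end. C4 is a methylene carbon joined directly to the carbonyl carbon of a methylamide group, and it carries H4 and a second hydrogen. C8 is a methylene carbon joined to C4 and to O7, and it carries two hydrogens. O7 links C8 to C1, the carbon of a thiocarbonyl group. C1 is double-bonded to S5 and also carries a methylthio group. Counted along the chain, S5 lies four bonds from C4: S5 to C1, C1 to O7, O7 to C8 and C8 to C4. No atom is drawn with a formal charge, on either side of the arrow.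

Six bonds are involved. H4-C4 breaks and H4-S5 forms, and H4 now stands on sulfur. C8-O7 breaks, and this divides the chain into two molecules. C4-C8 rises to a double bond. This is the new feature of `[CH2:8]=[CH:4]C(=O)NC`, in which C4 bears the methylamide group and one hydrogen, and C8 is a terminal methylene end. O7-C1 rises to a double bond and C1-S5 drops to a single bond. In `CS[C:1](=[O:7])[SH:5]`, C1 is now a carbonyl carbon bearing the methylthio group and a thiol group, S5 with the former H4. The methylamide group and the methylthio group stay intact. In the calculation, the reacting atoms H4, S5, C1, O7, C8 and C4 form a ring of six atoms at the saddle point, and there the carbonyl of the methylamide group is s-cis to the forming C4-C8 double bond.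

In this class one molecule passes through the saddle point; level, geometries and harmonic frequencies: B3LYP-D3(BJ)/def2-SVP, gas phase; both barriers count from the reactant at its lowest located minimum. Zero-point energy is what a molecule's vibrations keep at absolute zero; a barrier takes in its change from starting point to saddle point. 38.2 kcal/mol in electronic energy, 32.7 kcal/mol with zero-point energy: a correction of -5.5 kcal/mol. 109 reactions counted for the class: a median correction of -4.5 kcal/mol, four in five between -5.2 kcal/mol and -3.6 kcal/mol. For a further reaction of the class: its electronic barrier less 4.5 kcal/mol, margin 0.9 kcal/mol: enough in at least four of five counted reactions. 38.2 kcal/mol less 4.5 kcal/mol leaves 33.7 kcal/mol; computed: 32.7 kcal/mol; the gap, 1.0 kcal/mol, lies outside the margin.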